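Both paths in this case start from one pair of molecules: the diazo compound `CN(C)C(=O)[CH:4]=[N+:9]=[N-:8]` and the alkyne `C[C:3]#[C:6]c1ccoc1`. In the diazo compound, C4 carries a hydrogen and the dimethylamide group, and C4, N9 and N8 form a chain of three atoms with a formal positive charge on N9 and a formal negative charge on N8. In the alkyne, C3 carries a methyl group and C6 carries the furan ring. Whichever way the two molecules meet, C4 and N8 each take a new bond to one alkyne carbon, and a ring of five atoms closes that holds C4, N9, N8, C3 and C6. On both paths C4-N9 drops to a single bond. C3-C6, a triple bond in the alkyne, stands as a double bond in each product.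

The fork lies in the orientation. Path 2 is drawn as `CN(C)C(=O)[CH:4]=[N+:9]=[N-:8].C[C:3]#[C:6]c1ccoc1>>CN(C)C(=O)[C@@H:4]1[N:9]=[N:8][C:3](C)=[C:6]1c1ccoc1`: C4-C6 and N8-C3 are the new bonds, and the product is `C[C:3]1=[C:6](c2ccoc2)[C@H:4](C(=O)N(C)C)[N:9]=[N:8]1`, with the methyl-bearing C3 bonded to N8 and the furan-bearing C6 bonded to C4. Path 1 is drawn as `CN(C)C(=O)[CH:4]=[N+:9]=[N-:8].C[C:3]#[C:6]c1ccoc1>>CN(C)C(=O)[C@H:4]1[N:9]=[N:8][C:6](c2ccoc2)=[C:3]1C`: here C4-C3 and N8-C6 are the new bonds, and the product is `C[C:3]1=[C:6](c2ccoc2)[N:8]=[N:9][C@@H:4]1C(=O)N(C)C`, with the furan-bearing C6 bonded to N8 and the methyl-bearing C3 bonded to C4. What does each transition state look like? How high does each barrier stand above the separated molecules? Do the two transition states differ in how charge sits on the reacting atoms?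

The geometry of each saddle point comes before any energy. By bond order is meant the Wiberg bond order in the IAO basis, by charge the IAO charge, at B3LYP-D3(BJ)/def2-SVP. Both transition states hold the reacting atoms in a ring of five atoms, and both are s-trans at the carbonyl group on C4. The optimised structure for the orientation that joins C4 to C6 has lengths of 2.28 Å for C4-C6 and 2.25 Å for N8-C3 at the transition state of path 2. The other orientation, joining C4 to C3, has lengths of 2.22 Å for C4-C3 and 2.34 Å for N8-C6 at the transition state of path 1. How far along their paths do these two structures stand? The transition state is early in both paths.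

With the geometries in hand, the question of height comes next. Energies are given in electronic energy at ωB97M-V/def2-TZVP//B3LYP-D3(BJ)/def2-SVP in the gas phase and a barrier is counted from the separated molecules, unless something else is named. In the calculation, from path 1 to path 2 the barrier in electronic energy above the separated molecules at ωB97M-V/def2-TZVP//B3LYP-D3(BJ)/def2-SVP in the gas phase goes down by 1.4 kcal/mol, from 22.4 kcal/mol to 21.0 kcal/mol. Path 2 is favoured over path 1, of the paths computed. For each reaction as a whole, from the two starting molecules to the ring, the reaction energy in electronic energy between the separate, relaxed molecules of the two sides at ωB97M-V/def2-TZVP//B3LYP-D3(BJ)/def2-SVP in the gas phase on path 1, -50.6 kcal/mol, is higher than that on path 2, -51.7 kcal/mol.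

What sets the two transition states apart? On the diazo side, the two paths are about the same in the charge on C4 and the charge on N8, all at the transition state. The alkyne carbons remain, and they are the atoms that exchange partners between the paths: C6 meets C4 on one path and N8 on the other, and C3 does the reverse. For the orientation that joins C4 to C6, the calculation has C6 with a charge of -0.09 e at the transition state of path 2 and C3 with a charge of -0.06 e. Beside these stand C6 with a charge of -0.10 e at the transition state of path 1 and C3 with a charge of -0.06 e. The charges stand as computed values, and this discussion claims no link between them and the barriers.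

One further pair of barriers stands beside the first pair: the barrier in electronic energy above the separated molecules at B3LYP-D3(BJ)/def2-SVP in the gas phase on path 2, 15.6 kcal/mol, is lower than that on path 1, 17.4 kcal/mol.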